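In `O1[C@H]2C[C@@H](C(/[CH:5]=[CH:1]/C(C)=O)=CC[C@@H]2[C@H](C1=O)C)C.C1[CH:9]=[CH:4][CH:8]=[CH:2]1>>[C@@H]12OC([C@@H]([C@H]1CC=C([C@@H:5]1[C@@H:1](C(C)=O)[C@@H:9]3[CH:4]=[CH:8][C@H:2]1C3)[C@@H](C)C2)C)=O`, which of the two new bonds is the shorter one at the transition state?

Start with what you can read off the drawing. This is a Diels-Alder reaction. Two bonds form: C5-C2 and C1-C9. In the product, C1-C5, C2-C8 and C4-C9 each drop to a single bond, and C8-C4 becomes double. What sits on the reacting atoms? In the substrate, C1 and C5 are the two carbons of an alkene. C1 carries an acetyl group. C5 carries a carbon of a second alkene, and that carbon belongs to a ring. Count that ring and you get seven members, with a five-membered lactone fused to it. In the cyclopentadiene, a methylene carbon joins C2 and C9.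

You see that the two ends of the alkene are different, and this raises your questions. How do the two new bonds compare at the saddle point? How far have the bonds of the diene changed there? Which partner gives up electrons? And what is the barrier? The source of both energies and geometries is OrbMol v2, which is a neural network potential. The potential approximates ωB97M-V/def2-TZVPD. A small network trained on related steps at the potential's target DFT level corrected both geometries and energies.

Take the distances now. C5-C2 in the transition structure, 2.13 Å, is shorter than C1-C9, 2.24 Å. Compare C5-C2 at 1.57 Å at the product end and C1-C9 at 1.58 Å at the product end of the path.

What about the bond orders? The charges and the Wiberg bond orders stem from GFN2-xTB. For the new bonds, the saddle point has a bond order of 0.36 for C5-C2 at the saddle point and a bond order of 0.30 for C1-C9. The alkene bond of the substrate shows a bond order of 1.40 for C1-C5. Inside the cyclopentadiene you read a bond order of 1.43 for C2-C8, a bond order of 1.41 for C8-C4 and a bond order of 1.46 for C4-C9.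

Which way does charge go between the partners? The cyclopentadiene has given up electron density at the saddle point, and the substrate has taken up electron density at the saddle point.

Now for the energy. Note the terms first: gas-phase electronic energy is meant, measured from the complex of both partners. How high is the climb? This step has a barrier that comes to 23.8 kcal/mol. And what is the balance of the whole step? The calculation shows a -14.8 kcal/mol reaction energy from one end of the path to the other. The barrier starts from a single conformer and arrangement of the partners, and a lower one is not ruled out. The carbonyl group on the alkene lies away from the diene (exo), and the other approach is not told here.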